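The tert-butyl member: `CO[C:7]([O:9][CH2:2][C:3](C(C)(C)C)=[CH2:5])=[S:6]>>CO[C:7](=[O:9])[S:6][CH2:5][C:3](C(C)(C)C)=[CH2:2]`

The phenyl member: `CO[C:7]([O:9][CH2:2][C:3](c1ccccc1)=[CH2:5])=[S:6]>>CO[C:7](=[O:9])[S:6][CH2:5][C:3](c1ccccc1)=[CH2:2]`

The pair shown is made of two reactions of a single class: each time, from left to right as drawn, a [3,3] rearrangement of an O-allylic thiono compound to the S-allylic thiolo compound, drawn as one step.

Both reactions carry the same methoxy group on C7 and the same labelled atoms. On the left-hand side, C7 is doubly bonded to S6 and singly bonded to O9; O9 is bonded to the methylene carbon C2; C2 is bonded to C3; and C3 is doubly bonded to the terminal methylene carbon C5. On the right-hand side, C7 is doubly bonded to O9 and singly bonded to S6; S6 is bonded to the methylene carbon C5; C5 is bonded to C3; and C3 is doubly bonded to the terminal methylene carbon C2. In both reactions, S6-C5 forms and O9-C2 breaks. C7-O9 rises to a double bond, and S6-C7 drops to a single bond. C2-C3 rises to a double bond, and C3-C5 drops to a single bond. The one changed group is the substituent on C3: a tert-butyl group in the tert-butyl member, a phenyl group in the phenyl member. On each side this group sits on C3, an atom whose bonds to C2 and C5 change, and next to C2 and C5, the carbon ends of O9-C2 and S6-C5. C7, O9 and S6 lie further off.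

A difference of 1.0 kcal/mol or less is too close to call; above that, the lower reaction energy is the more negative or less positive one; the four reaction energies are computed at B3LYP-D3(BJ)/def2-SVP for the gas phase; the same structures, optimised at B3LYP-D3(BJ)/def2-SVP, are used for both kinds of energy, and the harmonic frequencies come from that level; for both members the reaction energy is taken between the reactant and the product, each at its lowest located minimum, right-hand side less left-hand side; zero-point correction means adding, for each molecule, the energy that its harmonic vibrations keep at absolute zero.

In electronic energy the tert-butyl member shows a reaction energy of -13.7 kcal/mol, the phenyl member one of -15.0 kcal/mol; the two differ by 1.3 kcal/mol, with the phenyl member the lower.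

For the reaction energy in the zero-point-corrected energy the calculation returns -14.6 kcal/mol for the tert-butyl member and -15.9 kcal/mol for the phenyl member: a difference of 1.3 kcal/mol, and the phenyl member lies lower.

The difference, the phenyl member's reaction energy less the tert-butyl member's, is itself a reaction energy: that of a formal exchange, the phenyl member's reaction run forwards and the tert-butyl member's run backwards.

The step from electronic energy to the zero-point-corrected energy changes the reaction energy of the tert-butyl member by -0.9 kcal/mol and that of the phenyl member by -0.9 kcal/mol: the difference stays at -1.3 kcal/mol, the same to the tenth.

Within the class (155 counted pairs from 135 reactions), signs aside, the median is 0.9 kcal/mol for a reaction energy's shift and 0.1 kcal/mol for a difference's change, and 0.2 kcal/mol bounds the change in eight pairs out of ten; for the 72 pairs that can be ranked in electronic energy, the ranking in the zero-point-corrected energy is the same in 68, reversed in none and too close to call in 4; this pair is one of the pairs counted for the class.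

Given a further pair from this class, the difference in electronic energy serves as the estimate in the zero-point-corrected energy, to within 0.2 kcal/mol eight times out of ten; in 68 of the 72 ranked pairs the lower member stays the same; a difference changes by 0.1 kcal/mol in the median, a reaction energy on its own shifts by 0.9 kcal/mol: at least twice as much; the accuracy of the harmonic treatment is not what these counts test.

In this pair the difference is the same to the tenth at both settings, within the rule's 0.2 kcal/mol; the phenyl member stays the lower member, in electronic energy and in the zero-point-corrected energy.

How often such an estimate holds was counted on some computed cases of the class; for further cases it may hold less often.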